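The bonds to be made and broken can be read off the drawing: `COC(=O)[C:9]#[N+:5][S-:4].FC(F)(F)Oc1ccc([C:8]#[N:2])cc1>>COC(=O)[c:9]1[n:5][s:4][c:8](-c2ccc(OC(F)(F)F)cc2)[n:2]1`. C9-N2 forms between the carbon that carries the ester group and the nitrogen of the cyano group. S4-C8 forms between the sulfur and the cyano carbon. No drawn bond breaks completely. C9-N5 and N2-C8, both triple as drawn on the left, end up as ring bonds, and the computed order of each goes down along the path. S4 carries a formal negative charge and N5 a formal positive charge on the left, and the product carries neither charge. The product is a five-membered ring with the ester group on one ring carbon and the substituted benzene ring on the other.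

As drawn, from left to right, this step is a 1,3-dipolar cycloaddition of a nitrile sulfide to a cyano group.

For a chemist planning this, the open questions are plain. How high is the barrier between the two molecules? How far does that number differ when the same structures are scored at other levels? What does the dispersion term contribute?

The saddle point and the minima on both sides were optimised at B3LYP-D3(BJ)/def2-SVP in gas phase, and every other level here is a single-point energy on those structures. Unless the sentence names something else, read every energy as electronic energy at B3LYP-D3(BJ)/def2-SVP in the gas phase and every barrier as measured from the separated molecules.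

Start with the dispersion term. At B3LYP-D3(BJ)/def2-SVP, in electronic energy, the D3(BJ) dispersion term lowers the barrier, counted from the separated molecules, by 6.4 kcal/mol. Swapping the basis set alone, from B3LYP-D3(BJ)/def2-SVP to B3LYP-D3(BJ)/6-31G(d)//B3LYP-D3(BJ)/def2-SVP the barrier, counted from the separated molecules, moves by 0.4 kcal/mol: the two values count as about the same; both barriers are in electronic energy in the gas phase. Changing functional and basis set in one move, from B3LYP-D3(BJ)/def2-SVP to M06-2X/6-311+G(d,p)//B3LYP-D3(BJ)/def2-SVP the barrier, counted from the separated molecules, rises by 4.8 kcal/mol; both barriers are in electronic energy in the gas phase. Another change of both kinds comes next: from B3LYP-D3(BJ)/def2-SVP to PBE0-D3(BJ)/def2-TZVP//B3LYP-D3(BJ)/def2-SVP the barrier, counted from the separated molecules, rises by 1.7 kcal/mol; both barriers are in electronic energy in the gas phase.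

Those are differences, and a chemist also wants the barriers as they stand. Taken level by level, the barrier in electronic energy above the separated molecules in the gas phase, always with the saddle point and the minima on both sides as optimised at B3LYP-D3(BJ)/def2-SVP, comes to 4.6 kcal/mol at B3LYP-D3(BJ)/def2-SVP, 11.0 kcal/mol at B3LYP/def2-SVP, 5.0 kcal/mol at B3LYP-D3(BJ)/6-31G(d), 9.4 kcal/mol at M06-2X/6-311+G(d,p) and 6.3 kcal/mol at PBE0-D3(BJ)/def2-TZVP.

The other end of the path is the ring product, and the same scoring applies to it. How much energy comes out between the separated starting molecules and the product? The geometry's own level arrives at a reaction energy of -55.1 kcal/mol between the separate, relaxed molecules of the two sides, in electronic energy at B3LYP-D3(BJ)/def2-SVP in the gas phase. With the dispersion term left out, the figure is a reaction energy of -48.1 kcal/mol between the separate, relaxed molecules of the two sides, in electronic energy at B3LYP/def2-SVP//B3LYP-D3(BJ)/def2-SVP in the gas phase. The swapped basis set gives a reaction energy of -54.5 kcal/mol between the separate, relaxed molecules of the two sides, in electronic energy at B3LYP-D3(BJ)/6-31G(d)//B3LYP-D3(BJ)/def2-SVP in the gas phase. The next level puts the step at a reaction energy of -55.8 kcal/mol between the separate, relaxed molecules of the two sides, in electronic energy at M06-2X/6-311+G(d,p)//B3LYP-D3(BJ)/def2-SVP in the gas phase. The last of the set comes to a reaction energy of -64.5 kcal/mol between the separate, relaxed molecules of the two sides, in electronic energy at PBE0-D3(BJ)/def2-TZVP//B3LYP-D3(BJ)/def2-SVP in the gas phase.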